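The question is how high the barrier of the step below stands, and which numbers can carry that name for one and the same saddle point.

The step is drawn as `CC/[C:1](=[CH:9]/[N-:4][N+:6]#[C:10]C)[CH3:5]>>CC[C:1](/[CH:9]=[N:4]\[N:6]=[CH:10]\C)=[CH2:5]`. On the left, C1 carries an ethyl group and the methyl group C5, and it is double-bonded to C9. C9 carries one hydrogen and is joined to N4, which has the formal negative charge. N4 is joined to N6, which has the formal positive charge. N6 is triple-bonded to C10, and C10 carries a methyl group. H5 is one of the three hydrogens on C5.

On the right, C5 is a methylene end on C1, and C10 carries the former H5 beside its methyl group. The formal charges are gone. H5-C5 breaks and H5-C10 forms. In the same step C5-C1 rises to a double bond, C9-N4 rises to a double bond and C1-C9 drops to a single bond. N6-C10, drawn triple on the left, is drawn double on the right.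

The step drawn here, read from left to right, is a [1,6] shift of hydrogen from a methyl group, cis to the dipole on the far carbon of the vinyl group, to the nitrile carbon of an N-vinyl nitrile imine, giving an azine.

This shift is one of two rival steps of this nitrile imine, and this calculation does not show it to beat the other, ring closure to a 4H-pyrazole.

How high does the saddle point stand? From which minimum does the count start? How far does the number move with the level and the medium?

What follows is electronic energy at ωB97M-V/def2-TZVP on geometries from B3LYP-D3(BJ)/def2-SVP in the gas phase, with each barrier counted from the reactant at its lowest located minimum, wherever nothing else is named. In the calculation, the shift has a barrier that comes to 26.6 kcal/mol above the reactant at its lowest located minimum, in electronic energy at ωB97M-V/def2-TZVP//B3LYP-D3(BJ)/def2-SVP in the gas phase.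

The path itself begins at a minimum of its own, and that starting point gives the same saddle point a barrier that comes to 22.8 kcal/mol above the minimum at the reactant end of the path, in electronic energy at ωB97M-V/def2-TZVP//B3LYP-D3(BJ)/def2-SVP in the gas phase.

Next comes the level of theory. One set of structures, the saddle point and the minima on both sides as optimised at B3LYP-D3(BJ)/def2-SVP, gives a barrier in electronic energy above the reactant at its lowest located minimum in the gas phase of 25.1 kcal/mol at B3LYP-D3(BJ)/def2-SVP, 25.6 kcal/mol at B3LYP-D3(BJ)/def2-TZVP, 24.2 kcal/mol at PBE0-D3(BJ)/def2-SVP, 25.7 kcal/mol at ωB97X-D/def2-SVP and 26.6 kcal/mol at ωB97M-V/def2-TZVP.

How far does each level stand from the one that produced the geometry? For three of them the calculation sets out that shift. For the first, set against B3LYP-D3(BJ)/def2-SVP, B3LYP-D3(BJ)/def2-TZVP//B3LYP-D3(BJ)/def2-SVP moves the barrier, counted from the reactant at its lowest located minimum, by 0.5 kcal/mol: the two values count as about the same; both barriers are in electronic energy in the gas phase. For the second, set against B3LYP-D3(BJ)/def2-SVP, PBE0-D3(BJ)/def2-SVP//B3LYP-D3(BJ)/def2-SVP moves the barrier, counted from the reactant at its lowest located minimum, by 0.9 kcal/mol: the two values count as about the same; both barriers are in electronic energy in the gas phase. For the third, set against B3LYP-D3(BJ)/def2-SVP, ωB97X-D/def2-SVP//B3LYP-D3(BJ)/def2-SVP moves the barrier, counted from the reactant at its lowest located minimum, by 0.6 kcal/mol: the two values count as about the same; both barriers are in electronic energy in the gas phase.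

Last comes the medium, in four continuum settings. Two of the settings share one solvent. The barrier, counted from the reactant at its lowest located minimum, moves by 0.7 kcal/mol on the way from the gas phase into a conductor-like polarizable continuum model of acetonitrile, at B3LYP-D3(BJ)/def2-SVP, in electronic energy: the two values count as about the same. The barrier, counted from the reactant at its lowest located minimum, moves by 0.3 kcal/mol on the way from the gas phase into the SMD (solvation model based on density) continuum model of acetonitrile, at B3LYP-D3(BJ)/def2-SVP, in electronic energy: the two values count as about the same. The other two share a second solvent. The barrier, counted from the reactant at its lowest located minimum, moves by 0.4 kcal/mol on the way from the gas phase into a conductor-like polarizable continuum model of toluene, at B3LYP-D3(BJ)/def2-SVP, in electronic energy: the two values count as about the same. The barrier, counted from the reactant at its lowest located minimum, moves by 0.4 kcal/mol on the way from the gas phase into the SMD (solvation model based on density) continuum model of toluene, at B3LYP-D3(BJ)/def2-SVP, in electronic energy: the two values count as about the same.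

The path ends in the azine `C=C(/C=N\N=C\C)CC`. The step has a reaction energy that comes to -22.0 kcal/mol between the minima at the two ends of the path, in electronic energy at B3LYP-D3(BJ)/def2-SVP in the gas phase. The shift carries a reaction energy that comes to -27.6 kcal/mol between the minima at the two ends of the path, in electronic energy at ωB97M-V/def2-TZVP//B3LYP-D3(BJ)/def2-SVP in the gas phase.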